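The bonds to make and break come straight from the drawing: in `C[N:7]([CH2:6][CH:2]=[CH2:9])[C:4](c1ccccc1Cl)=[CH2:1]>>C/[N:7]=[C:4](/c1ccccc1Cl)[CH2:1][CH2:9][CH:2]=[CH2:6]`, C1-C9 forms and N7-C6 breaks. You can read the rest off the structures. C4-N7 rises to a double bond and C6-C2 rises to a double bond, while C1-C4 drops to a single bond and C2-C9 drops to a single bond. The step drawn here, read from left to right, is a Claisen-type [3,3]-sigmatropic rearrangement of an allyl vinyl or allyl aryl ether, sulfide or amine. The atoms C1, C4, N7, C6, C2 and C9 form a ring of six atoms at the transition state, and its shape is a boat.

Now, what is the barrier of this step? Is it one number? Which kind of energy do you quote, and from where do you count it?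

Let us fix a convention: unless something else is named, an energy here is an electronic energy at ωB97M-V/def2-TZVP on geometries from B3LYP-D3(BJ)/def2-SVP in the gas phase and a barrier is counted from the reactant at its lowest located minimum. On that footing, the calculation gives a 49.4 kcal/mol barrier above the reactant at its lowest located minimum, in electronic energy at ωB97M-V/def2-TZVP//B3LYP-D3(BJ)/def2-SVP in the gas phase.

Now walk through the kinds of energy. With zero-point energy counted, the step has a 48.1 kcal/mol barrier above the reactant at its lowest located minimum, in electronic energy with zero-point energy at ωB97M-V/def2-TZVP//B3LYP-D3(BJ)/def2-SVP in the gas phase. Enthalpy is the next kind, and here you read a 47.6 kcal/mol barrier above the reactant at its lowest located minimum, in enthalpy at ωB97M-V/def2-TZVP//B3LYP-D3(BJ)/def2-SVP in the gas phase.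

What do you quote as the free energy of activation? It is the reversible work, at fixed temperature and pressure, of taking the molecules from the start of the step to its saddle point. For this step, you find a 49.2 kcal/mol barrier above the reactant at its lowest located minimum, in free energy (harmonic, 1 atm) at ωB97M-V/def2-TZVP//B3LYP-D3(BJ)/def2-SVP in the gas phase. Treat the low modes after Grimme and the step shows a 48.8 kcal/mol barrier above the reactant at its lowest located minimum, in free energy (low modes after Grimme, 1 atm) at ωB97M-V/def2-TZVP//B3LYP-D3(BJ)/def2-SVP in the gas phase.

And the standard state? Take the harmonic treatment again, and you have a 49.2 kcal/mol barrier above the reactant at its lowest located minimum, in free energy (harmonic, 1 M) at ωB97M-V/def2-TZVP//B3LYP-D3(BJ)/def2-SVP in the gas phase. With the low modes after Grimme, the figure is a 48.8 kcal/mol barrier above the reactant at its lowest located minimum, in free energy (low modes after Grimme, 1 M) at ωB97M-V/def2-TZVP//B3LYP-D3(BJ)/def2-SVP in the gas phase.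

Where does the count begin? This step has a single reacting molecule, and the minimum at the reactant end of the path is a starting point of its own. Counted from there, the step has a 49.4 kcal/mol barrier above the minimum at the reactant end of the path, in electronic energy at ωB97M-V/def2-TZVP//B3LYP-D3(BJ)/def2-SVP in the gas phase.

Where does the step lead?

The step shows a reaction energy of -5.4 kcal/mol between the minima at the two ends of the path, in electronic energy at ωB97M-V/def2-TZVP//B3LYP-D3(BJ)/def2-SVP in the gas phase.

It also carries a reaction energy of -3.9 kcal/mol between the minima at the two ends of the path, in electronic energy at B3LYP-D3(BJ)/def2-SVP in the gas phase.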